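`c1cc(/[C:5](=[CH:4]\COC[CH:7]=[CH2:8])[CH:3]=[CH2:2])ccn1`

C5 carries a pyridine ring, joined through the ring carbon opposite the nitrogen, and it is bonded to both C4 and C3. C3 belongs to a vinyl group whose methylene end is C2. C4 bears a methylene group linked through an ether oxygen and a further methylene group to C7, and C7 is doubly bonded to the methylene end C8. The reaction as drawn is `c1cc(/[C:5](=[CH:4]\COC[CH:7]=[CH2:8])[CH:3]=[CH2:2])ccn1>>c1cc([C:5]2=[CH:3][CH2:2][CH2:8][C@@H:7]3COC[C@@H:4]32)ccn1`. As drawn, from left to right, this step is an intramolecular Diels-Alder reaction. Two bonds form, C4-C7 and C2-C8. C4-C5, C3-C2 and C7-C8 each drop to a single bond, and C5-C3 rises to a double bond. The drawn product holds a six-membered ring of carbon atoms fused to a five-membered ring with one oxygen atom.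

The forecaster reasoned that the pyridine ring at C5 would polarise the diene only slightly. The forecaster reasoned that the unactivated alkene C7-C8 would rely on the tether rather than on electronic matching. The barrier should therefore be that of a thermal cycloaddition between unactivated partners. The forecaster argued that C4-C7 should form before C2-C8 because the tether would constrain that distance. It reasoned that the pyridine ring would favour the same sequence by stabilising radical character near C4. The forecaster concluded that the path should have a single stage and that the transition state should lie midway.

The level is B3LYP-D3(BJ)/def2-SVP in the gas phase and the energies are given in electronic energy, unless something else is named; a barrier is counted from the minimum at the reactant end of the path. Charges are IAO charges and bond orders are Wiberg bond orders in the IAO basis. In the calculation, C4-C7 and C2-C8 are the bonds to watch. At 2% of the stretch of the path in which the bonds change the electronic energy at B3LYP-D3(BJ)/def2-SVP in the gas phase is 9.0 kcal/mol above the minimum at the reactant end of the path, with C4-C7 at 2.69 Å (bond order 0.05), C2-C8 at 2.70 Å (0.06).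

Where does the transition state lie? The transition state comes at 43% of the stretch of the path in which the bonds change. The blind forecast that the transition state would be central does not hold: judged by how far the bond changes have come, the transition state is early. How high does it stand? The calculation finds an 18.8 kcal/mol barrier in electronic energy above the minimum at the reactant end of the path at B3LYP-D3(BJ)/def2-SVP in the gas phase. Beside it stands a 23.9 kcal/mol barrier in electronic energy above the minimum at the reactant end of the path at ωB97M-V/def2-TZVP//B3LYP-D3(BJ)/def2-SVP in the gas phase. The blind forecast of 25.0 kcal/mol for the barrier in electronic energy above the minimum at the reactant end of the path at B3LYP-D3(BJ)/def2-SVP in the gas phase was 6.2 kcal/mol too high.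

How do C4-C7 and C2-C8 pace each other along the path? C4-C7 reaches half of its change at 55% of the stretch of the path in which the bonds change, and C2-C8 reaches half of its change at 50% of that stretch. The blind forecast that C4-C7 would change before C2-C8 along the path stays open: the calculation does not settle it. As for the profile of the path, the forecast that the path would run in one stage holds: the path has a single stage.

The calculation then returns to C4-C7 and C2-C8. At 96% of the stretch of the path in which the bonds change the electronic energy at B3LYP-D3(BJ)/def2-SVP in the gas phase is 23.4 kcal/mol below the minimum at the reactant end of the path, with C4-C7 at 1.75 Å (bond order 0.89), C2-C8 at 1.61 Å (0.97). At 96% of that stretch the path is not yet at its end: the energy there lies 19.0 kcal/mol above the minimum at the product end of the path. The step has a -42.4 kcal/mol reaction energy in electronic energy between the minima at the two ends of the path at B3LYP-D3(BJ)/def2-SVP in the gas phase.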